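`COC[C:5]1=[C:8](C)[N:3](C)[C:7](=[O:9])[C:4]1=O`

The bonds N3-C7 and C7-C4 have to break in `COC[C:5]1=[C:8](C)[N:3](C)[C:7](=[O:9])[C:4]1=O>>COC[C:5](/[C:8](C)=[N:3]/C)=[C:4]=O.[C-:7]#[O+:9]`. The step drawn here, read from left to right, is a loss of carbon monoxide from a pyrrole-2,3-dione to an imidoylketene. The reactant is a five-membered ring of C4, C5, C8, N3 and C7. N3 carries a methyl group and is bonded to C7, the carbonyl carbon that bears O9. C7 is also bonded to C4, a second carbonyl carbon with an oxygen of its own. C4 is bonded to C5, which carries a methoxymethyl group and is double-bonded to C8, and C8 bears a methyl group and closes the ring to N3. The drawing has no new bond between atoms that start apart. One product is carbon monoxide, made of C7 and O9 and drawn with a triple bond, a formal minus charge on C7 and a formal plus charge on O9. The other product is an open chain. In it C5-C8 drops to a single bond, N3-C8 rises to a double bond and C4-C5 rises to a double bond. C4 is now the middle carbon of the ketene, with C5 on one side and its oxygen on the other, and N3 is an imine nitrogen. No structure was relaxed in a solvent model: each such model acts on the gas-phase geometries as they are; as its zero a barrier has the reactant at its lowest located minimum; one level serves throughout, B3LYP-D3(BJ)/def2-SVP, and the energies are electronic. For this step the calculation gives a barrier of 48.5 kcal/mol in the gas phase and of 53.8 kcal/mol in a conductor-like polarizable continuum model of acetonitrile, a shift of +5.3 kcal/mol with the change of medium. With 245 steps of this class counted, the shifts centre on a median of +5.1 kcal/mol, with eight of ten inside +4.0 kcal/mol to +6.0 kcal/mol; this step belongs to those counted and lies within that span. If a further step of this class is in question, add 5.1 kcal/mol to its barrier in the gas phase to estimate the one in the conductor-like model of acetonitrile; that estimate has a margin of 1.1 kcal/mol, the span's greatest distance from the median; the margin speaks of the shift alone and leaves open whether the continuum model is right. Carried out on this step, the rule gives 48.5 kcal/mol plus 5.1 kcal/mol, that is 53.6 kcal/mol, and the calculation in the conductor-like model of acetonitrile has 53.8 kcal/mol; the two lie 0.2 kcal/mol apart, inside the margin; the barrier in the gas phase, left as it is, lies 5.3 kcal/mol from the value computed in the conductor-like model of acetonitrile.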